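What has to happen for `CCC[C:2]#[N+:6][S-:3].C[C:8]#[C:5]C(F)F>>CCC[c:2]1[n:6][s:3][c:8](C)[c:5]1C(F)F` to go from left to right, and how does the path run?

Two bonds have to form, C2-C5 and S3-C8, and no bond breaks. Two further bonds take part: C2-N6 and C5-C8 are each drawn triple on the left, and each is a ring bond on the right.

Now let us read the atoms one at a time. In the left-hand molecule C2 carries the propyl group, and the chain runs on through N6, with its formal plus charge, to S3, with its formal minus charge. In the alkyne, C8 carries the methyl group and C5 carries the difluoromethyl group. C2 and S3 are the two ends of the three-atom chain, and C5 and C8 are the two ends of the alkyne, so each new bond joins an end of one molecule to an end of the other.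

Count round the ring of the product as drawn and you meet five ring atoms: one sulfur, one nitrogen and three carbons. The propyl, methyl and difluoromethyl groups all stand on that ring.

The step drawn here, read from left to right, is a 1,3-dipolar cycloaddition of a nitrile sulfide to an alkyne.

The drawing leaves several questions open. Where along the path does the transition state lie? How high is it? Do the two new bonds change together or one after the other? Does the path run in one stage or in several? We can take these in turn as we walk from the reactant end toward the product end.

A word on the numbers comes in here: energies are given in electronic energy at B3LYP-D3(BJ)/def2-SVP in the gas phase, unless something else is named, and a barrier is counted from the complex of the two partners. Charges are IAO charges and bond orders are Wiberg bond orders in the IAO basis.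

Look at the two atom pairs that are to be joined, and at the energy beside them: at 25% of the stretch of the path in which the bonds change the electronic energy at B3LYP-D3(BJ)/def2-SVP in the gas phase is 13.6 kcal/mol above the complex of the two partners, with C2-C5 at 2.36 Å (bond order 0.20), S3-C8 at 2.72 Å (0.22).

Now to the summit of the climb. The transition state lies at 26% of the stretch of the path in which the bonds change. Judged by how far the bond changes have come, the transition state is early.

What about its height? The calculation finds a barrier in electronic energy above the complex of the two partners at B3LYP-D3(BJ)/def2-SVP in the gas phase that comes to 13.5 kcal/mol. Beside that stands a barrier in electronic energy above the complex of the two partners at ωB97M-V/def2-TZVP//B3LYP-D3(BJ)/def2-SVP in the gas phase that comes to 16.0 kcal/mol.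

And how do the two new bonds stand against each other there? At the transition state, S3-C8 and C2-C5 are about equally far along. Followed bond by bond, C2-C5 reaches half of its change at 49% of the stretch of the path in which the bonds change, and S3-C8 reaches half of its change at 52% of that stretch.

As for the number of stages, the path has a single stage.

Now move on along the path and look at the same two atom pairs once more, with the energy beside them: at 52% of the stretch of the path in which the bonds change the electronic energy at B3LYP-D3(BJ)/def2-SVP in the gas phase is 1.5 kcal/mol above the complex of the two partners, with C2-C5 at 1.96 Å (bond order 0.64), S3-C8 at 2.46 Å (0.58).

At 52% of that stretch the path is not yet at its end: the energy there lies 71.9 kcal/mol above the minimum at the product end of the path. The step has a -70.4 kcal/mol reaction energy in electronic energy between the minima at the two ends of the path at B3LYP-D3(BJ)/def2-SVP in the gas phase.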